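In `[N-:6]=[N+:7]=[O:2].CC(=O)[C:1]1=[CH:8]CCCC1>>CC(=O)[C@:1]12CCCC[C@H:8]1[O:2][N:7]=[N:6]2`, an acetyl group sits on C1 of the alkene, joined directly through its carbonyl carbon. The other end of the double bond, C8, carries one hydrogen. Each of the two alkene carbons also has a methylene group of the ring of six carbons that holds C1-C8.

The step drawn here, read from left to right, is a 1,3-dipolar cycloaddition of nitrous oxide to an alkene.

What does the other molecule carry at its reacting ends? Nitrous oxide has no substituents at all: it is an unbranched chain of three atoms, with N6 at one end, N7 in the middle and O2 at the other end. As drawn, N6 has a formal negative charge, N7 has a formal positive charge, and O2 has no formal charge. Double bonds are drawn for both N6-N7 and O2-N7.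

Which atom of the chain meets which alkene carbon? Two bonds form. O2-C8 is the new bond at the carbon with the hydrogen, and N6-C1 is the new bond at the carbon with the acetyl group.

What happens to the bonds already present? C1-C8 drops to a single bond, and O2-N7 drops to a single bond. N6-N7 is drawn double on both sides of the arrow.

What is new in the product? A new ring runs through C1, C8, O2, N7 and N6 and shares C1-C8 with the carbocycle. C1 now bears N6 beside the acetyl group and has no hydrogen, C8 bears O2 and keeps its hydrogen, and the formal charges are gone.

Electronic energies in the gas phase, barriers from the separated molecules; both levels on geometries from B3LYP-D3(BJ)/def2-SVP. The barrier of this step: 24.9 kcal/mol at B3LYP-D3(BJ)/def2-SVP; 30.1 kcal/mol at ωB97M-V/def2-TZVP; the move, +5.2 kcal/mol. Eight of ten of the 75 steps of its class computed alike show a move between +3.8 kcal/mol and +5.8 kcal/mol, with a median of +4.9 kcal/mol: this step lies inside that span. The barrier at B3LYP-D3(BJ)/def2-SVP with the class's median added came within 1.1 kcal/mol of the barrier at ωB97M-V/def2-TZVP in eight of ten or more of these steps: allow for as much on a next step of the class. On this step itself 24.9 kcal/mol with the median added gives 29.8 kcal/mol, 0.3 kcal/mol from the 30.1 kcal/mol at ωB97M-V/def2-TZVP: within that allowance; with nothing added the two barriers lie 5.2 kcal/mol apart; this step is itself among the 75 steps counted.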